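Of bonds to make and break, `CCOC(=O)[C:5]1=[CH:8][CH:6]=[CH:4][CH2:1][S:9]1>>CCOC(=O)[C:5](/[CH:8]=[CH:6]\[CH:4]=[CH2:1])=[S:9]` has one: S9-C1 breaks, and no link between new partners forms. The step drawn here, read from left to right, is a six-electron ring opening of a 2H-thiopyran, in which the bond from sulfur to the saturated ring carbon breaks, to an open-chain thiocarbonyl compound with a cis middle double bond. The reactant is a six-membered ring of five carbons and one sulfur, with S9 bonded to C1 and to C5. C1 is the saturated ring carbon, a methylene carbon with two hydrogens. C5 carries the ethyl ester group, attached through its carbonyl carbon, and has no hydrogen. C4, C6 and C8 each bear one hydrogen. The ring has two drawn double bonds, C8-C5 and C4-C6, linked through the single bond C6-C8. Reading along the ring from S9 to C1, the drawn bonds change in turn: S9-C5 rises to a double bond, C8-C5 drops to a single bond, C6-C8 rises to a double bond, C4-C6 drops to a single bond, and C1-C4 rises to a double bond. What results is an open chain with two new ends: S9 is a terminal thiocarbonyl sulfur bonded to C5 alone, and C1 is a terminal methylene end. In this class one molecule passes through the saddle point; level, geometries and harmonic frequencies: B3LYP-D3(BJ)/def2-SVP; an ideal gas, 298.15 K, 1 atm; barriers count from the reactant at its lowest located minimum. To the electronic barrier are added the changes in zero-point energy and thermal enthalpy and the entropy term, which is minus the temperature times the change in entropy. The correction of -1.8 kcal/mol carries this step's electronic barrier, 28.5 kcal/mol, to the barrier in free energy, 26.7 kcal/mol. -0.4 kcal/mol is the entropy term by itself: translation and nearly all rotation of the single molecule carry through to the saddle point unchanged. The median of the corrections over 290 counted steps of this class is -1.6 kcal/mol; between -2.0 kcal/mol and -1.2 kcal/mol lie four of five; the step told here lies inside that range. With 1.6 kcal/mol taken off, the electronic barrier met the barrier in free energy within 0.4 kcal/mol in at least four of five counted steps; the same serves for a further step of the class. On this step the rule predicts 26.9 kcal/mol, the calculation finds 26.7 kcal/mol, 0.2 kcal/mol away, inside the margin.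

How often such an estimate holds was counted on some computed cases of the class; for further cases it may hold less often.

This step's electronic barrier is better taken from ωB97M-V/def2-TZVP, which on the same geometries gives 35.7 kcal/mol.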